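At the reactant end nothing has happened yet, and two separate molecules lie side by side. One is the ylide `C/[N+:2]([CH2-:9])=[CH:8]\C#N`. Its nitrogen N2 carries a methyl group and the formal positive charge. On one side of N2 stands the methylene carbon C9 with the formal negative charge, on the other the carbon C8, which bears the cyano group. The other molecule is the alkene `CC(C)(C)[CH:6]=[CH2:5]`, with a plain methylene end C5 and the carbon C6, which holds the tert-butyl group.

The product `CC(C)(C)[C@@H:6]1[CH2:9][N:2](C)[C@H:8](C#N)[CH2:5]1` is a five-membered ring with one nitrogen in it. Reading the labels across the arrow tells me what has to be made. C8-C5 forms, and C9-C6 forms. The double bond C5-C6 drops to a single bond, and so does the double bond N2-C8. The cyano-bearing carbon is thus joined to the unsubstituted end of the alkene, and the methylene of the ylide to the end with the tert-butyl group. The calculated transition state has the endo shape.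

What I want to know as a bench chemist is plain. How high is the climb? Where on the way does the top lie? Do the two new carbon-carbon bonds go in one sweep, or does something sit between them? How far has each come at the top?

Two conventions are needed for that: bond orders are Wiberg bond orders in the IAO basis and charges are IAO charges, and the level is B3LYP-D3(BJ)/def2-SVP in the gas phase and the energies are given in electronic energy, unless something else is named; a barrier is counted from the complex of the two partners.

I start where the stretch of bond changes opens and look at the two gaps that must close. In the calculation, at 2% of the stretch of the path in which the bonds change the electronic energy at B3LYP-D3(BJ)/def2-SVP in the gas phase is 3.1 kcal/mol above the complex of the two partners, with C8-C5 at 2.80 Å (bond order 0.07), C9-C6 at 2.89 Å (0.06).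

Next I look for the top of the hill. The computed path says that the transition state lies at 43% of the stretch of the path in which the bonds change. There, at 43% of the stretch of the path in which the bonds change the electronic energy at B3LYP-D3(BJ)/def2-SVP in the gas phase is 7.8 kcal/mol above the complex of the two partners, with C8-C5 at 2.40 Å (bond order 0.28), C9-C6 at 2.39 Å (0.30). For the two new bonds compared, at the transition state, C9-C6 and C8-C5 are about equally far along. As to the character of this saddle point, judged by how far the bond changes have come, the transition state is early.

How high is that top, then? The path's own level yields a 7.8 kcal/mol barrier in electronic energy above the complex of the two partners at B3LYP-D3(BJ)/def2-SVP in the gas phase. A second energy on the same geometries comes out as a 9.9 kcal/mol barrier in electronic energy above the complex of the two partners at ωB97M-V/def2-TZVP//B3LYP-D3(BJ)/def2-SVP in the gas phase.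

Is there a resting place on the far side? On that question, the path has a single stage. The midpoint marks of the two bonds can be set side by side: C8-C5 is half changed at 58% of the stretch of the path in which the bonds change, and C9-C6 is half changed at 56% of that stretch.

What remains is the product end, where the ring atoms C8, C5, C6, C9 and N2 are to be looked at once more, with the same two distances as at the start. Here at 98% of the stretch of the path in which the bonds change the electronic energy at B3LYP-D3(BJ)/def2-SVP in the gas phase is 31.9 kcal/mol below the complex of the two partners, with C8-C5 at 1.73 Å (bond order 0.89), C9-C6 at 1.68 Å (0.93).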